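`FC(F)(F)[C@H:6]([CH:1]=[CH2:2])[C@H:9](c1ccccc1)[CH:7]=[CH2:4]`

How high is the barrier of the step below, and how far does that number differ from level to level when every level uses one set of optimised structures?

C2-C4 has to form and C6-C9 has to break in `FC(F)(F)[C@H:6]([CH:1]=[CH2:2])[C@H:9](c1ccccc1)[CH:7]=[CH2:4]>>FC(F)(F)/[CH:6]=[CH:1]/[CH2:2][CH2:4]/[CH:7]=[CH:9]\c1ccccc1`. As drawn, from left to right, this step is a Cope rearrangement.

Reading the reactant, C6 carries the trifluoromethyl group and the double bond between C1 and C2. C9 carries the phenyl ring and the double bond between C7 and C4. C6 and C9 are joined to each other, while C2 and C4 are the methylene ends of the two double bonds, linked through C1, C6, C9 and C7. As C2-C4 closes and C6-C9 is lost, C1-C6 rises to a double bond and C9-C7 rises to a double bond. C2-C1 drops to a single bond, and so does C7-C4. In the product the trifluoromethyl group stands on one double-bond carbon, C6, and the phenyl ring on another, C9, with the methylene pair C2 and C4 between the two double bonds.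

At the saddle point the reacting atoms form a ring of six atoms, in a boat shape. This saddle point and the minima on both sides were optimised at B3LYP-D3(BJ)/def2-SVP in the gas phase. What barrier does that level give, what reaction energy comes with it, and what shift appears at each further level?

Unless something else is named, an energy here is an electronic energy at B3LYP-D3(BJ)/def2-SVP in the gas phase and a barrier is counted from the reactant at its lowest located minimum. The optimisation's own level gives the step a 35.0 kcal/mol barrier in electronic energy above the reactant at its lowest located minimum at B3LYP-D3(BJ)/def2-SVP in the gas phase. Beside this barrier stands a reaction energy of -5.3 kcal/mol in electronic energy between the reactant and the product, each at its lowest located minimum at B3LYP-D3(BJ)/def2-SVP in the gas phase.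

A single point on those structures that keeps the basis set of the optimisation comes next, and it yields a 36.9 kcal/mol barrier in electronic energy above the reactant at its lowest located minimum at B3LYP/def2-SVP//B3LYP-D3(BJ)/def2-SVP in the gas phase. With it goes a reaction energy of -6.0 kcal/mol in electronic energy between the reactant and the product, each at its lowest located minimum at B3LYP/def2-SVP//B3LYP-D3(BJ)/def2-SVP in the gas phase. With B3LYP-D3(BJ)/def2-SVP as the reference, B3LYP/def2-SVP//B3LYP-D3(BJ)/def2-SVP gives a barrier, counted from the reactant at its lowest located minimum, that is 1.9 kcal/mol higher, in electronic energy in the gas phase.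

The remaining single point uses another basis set and returns a 36.7 kcal/mol barrier in electronic energy above the reactant at its lowest located minimum at B3LYP/6-31G(d)//B3LYP-D3(BJ)/def2-SVP in the gas phase. Its companion is a reaction energy of -6.5 kcal/mol in electronic energy between the reactant and the product, each at its lowest located minimum at B3LYP/6-31G(d)//B3LYP-D3(BJ)/def2-SVP in the gas phase. With B3LYP-D3(BJ)/def2-SVP as the reference, B3LYP/6-31G(d)//B3LYP-D3(BJ)/def2-SVP gives a barrier, counted from the reactant at its lowest located minimum, that is 1.7 kcal/mol higher, in electronic energy in the gas phase. Outside that comparison, ωB97M-V/def2-TZVP, which benchmarks usually find more accurate, gives this step a barrier of 44.9 kcal/mol on the same geometries.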